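Which bonds change in `O=[C:3]=[CH:7]Cl.CCC(C)=[C:5]=[O:1]>>CC/C(C)=[C:5]1/[C@H:7](Cl)[C:3](=O)[O:1]1`, and how high is the barrier of this step? As drawn, from left to right, this step is a [2+2] cycloaddition of two ketenes to a 4-alkylidene beta-lactone (the diketene type).

Two bonds have to be made: C7-C5 forms and C3-O1 forms. No bond breaks outright. C7-C3 drops to a single bond, and C5-O1 drops to a single bond.

These four bonds are shared between two ketenes. One partner is chloroketene, `O=[C:3]=[CH:7]Cl`. Its C3 stands between C7 and an oxygen atom, with a double bond on each side, and C7 bears one chlorine atom and one hydrogen atom. The other partner is `CCC(C)=[C:5]=[O:1]`. Its C5 has a double bond to O1 and a double bond to a carbon atom that carries an ethyl group and a methyl group.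

The two partners react through different bonds. Chloroketene uses its carbon-carbon double bond, C7-C3, and keeps its carbon-oxygen double bond at C3. The other ketene uses its carbon-oxygen double bond, C5-O1, and keeps its carbon-carbon double bond at C5. The chlorine atom and the hydrogen atom stay on C7, and the ethyl and methyl groups stay on their carbon atom.

The product is `CC/C(C)=[C:5]1\[O:1][C:3](=O)[C@H:7]1Cl`. New in it is a ring of four atoms, C5, C7, C3 and O1. C3 is now the carbonyl carbon of a lactone, with O1 as the ring oxygen. C5 bears the ring oxygen, C7 and an exocyclic double bond to the carbon atom with the ethyl and methyl groups. C7 is a stereocentre, drawn with one defined configuration, and the exocyclic double bond is drawn with one defined geometry.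

In this class two molecules meet at the saddle point; level, geometries and harmonic frequencies: B3LYP-D3(BJ)/def2-SVP; ideal gases, 298.15 K, 1 atm each; barriers count from the separated molecules. The Gibbs free energy of activation is the electronic barrier plus the changes in zero-point energy and thermal enthalpy, plus the entropy term, which is minus the temperature times the change in entropy. This reaction's barrier: 16.6 kcal/mol in electronic energy, 30.1 kcal/mol in free energy; the correction is +13.5 kcal/mol. Two molecules become one unit at the saddle point, so free motion turns into vibration: the entropy term alone comes to +13.0 kcal/mol. 272 reactions of the class are counted: their median correction is +14.0 kcal/mol, and four of five run from +13.1 kcal/mol to +14.9 kcal/mol; here it lies inside that range. For a further reaction of the class: its electronic barrier plus 14.0 kcal/mol, margin 0.9 kcal/mol: enough in at least four of five counted reactions. Here: 30.6 kcal/mol by the sum, 30.1 kcal/mol by the calculation: 0.5 kcal/mol apart, inside the margin.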